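How high is the barrier of this step, and how far does that number differ from one level of theory to the next?

Begin with the ring of atoms in which the bonds change: at the saddle point of `CC[N+:9](=[CH2:3])[O-:5].COC(=O)C[C:4](C)=[CH2:1]>>CC[N:9]1[CH2:3][CH2:1][C@@:4](C)(CC(=O)OC)[O:5]1`, the reacting atoms form a ring of five. That saddle point is endo, with methyl as the reference group. C3, N9 and O5 come from the first molecule as drawn, and C4 and C1 come from the second. Two bonds form: C3-C1 joins the two methylene ends, and O5-C4 joins the oxygen to the carbon that carries the methyl group. C3-N9 drops to a single bond, and C1-C4 drops to a single bond. The drawn product has a five-membered ring, with the ethyl group on N9 and, on C4, the methyl group and the side chain with the ester group.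

As drawn, from left to right, this step is a 1,3-dipolar cycloaddition of a nitrone to an alkene.

The saddle point and the minima on both sides were optimised at B3LYP-D3(BJ)/def2-SVP, and every other level here is a single point on those structures. So there are three questions to ask. What is the barrier at the level of the optimisation? What does each other level give? What becomes of the reaction energy?

Energies are given in electronic energy at B3LYP-D3(BJ)/def2-SVP in the gas phase and a barrier is counted from the separated molecules, unless something else is named.

The reference for this comparison is a 4.9 kcal/mol barrier at B3LYP-D3(BJ)/def2-SVP in the gas phase, in electronic energy, above the separated molecules. From reactants to product, the calculation has a reaction energy of -37.0 kcal/mol at B3LYP-D3(BJ)/def2-SVP in the gas phase, in electronic energy, between the separate, relaxed molecules of the two sides.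

Take the basis set next, with B3LYP-D3(BJ)/6-31G(d). Here the calculation has a 4.9 kcal/mol barrier at B3LYP-D3(BJ)/6-31G(d)//B3LYP-D3(BJ)/def2-SVP in the gas phase, in electronic energy, above the separated molecules. On the product side stands a reaction energy of -37.8 kcal/mol at B3LYP-D3(BJ)/6-31G(d)//B3LYP-D3(BJ)/def2-SVP in the gas phase, in electronic energy, between the separate, relaxed molecules of the two sides. From B3LYP-D3(BJ)/def2-SVP to B3LYP-D3(BJ)/6-31G(d)//B3LYP-D3(BJ)/def2-SVP the barrier, counted from the separated molecules, moves by 0.0 kcal/mol: the two values count as about the same; both barriers are in electronic energy in the gas phase.

Stay with that basis set and turn to B3LYP/6-31G(d). Now the saddle point lies at a 14.2 kcal/mol barrier at B3LYP/6-31G(d)//B3LYP-D3(BJ)/def2-SVP in the gas phase, in electronic energy, above the separated molecules. The product side comes with a reaction energy of -29.2 kcal/mol at B3LYP/6-31G(d)//B3LYP-D3(BJ)/def2-SVP in the gas phase, in electronic energy, between the separate, relaxed molecules of the two sides. With B3LYP-D3(BJ)/def2-SVP as the reference, B3LYP/6-31G(d)//B3LYP-D3(BJ)/def2-SVP gives a barrier, counted from the separated molecules, that is 9.3 kcal/mol higher, in electronic energy in the gas phase.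

One more level remains: on the same geometries the calculation yields a 13.5 kcal/mol barrier at ωB97X-D/def2-TZVP//B3LYP-D3(BJ)/def2-SVP in the gas phase, in electronic energy, above the separated molecules. The product side has a reaction energy of -35.7 kcal/mol at ωB97X-D/def2-TZVP//B3LYP-D3(BJ)/def2-SVP in the gas phase, in electronic energy, between the separate, relaxed molecules of the two sides. With B3LYP-D3(BJ)/def2-SVP as the reference, ωB97X-D/def2-TZVP//B3LYP-D3(BJ)/def2-SVP gives a barrier, counted from the separated molecules, that is 8.6 kcal/mol higher, in electronic energy in the gas phase.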